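Start with what you can read off the drawing, the groups on and next to the reacting atoms: `C[C:9](=[CH2:5])[CH-:8][N+:1](c1ccccc1)=[CH2:3]>>C[C:9]1=[CH:8][N:1](c2ccccc2)[CH2:3][CH2:5]1`. The step drawn here, read from left to right, is a 1,5-electrocyclisation of a C-vinyl azomethine ylide. What do you see on the left? You see an open chain of five heavy atoms, running C5, C9, C8, N1, C3, and each end of that chain is a methylene group. Which groups stand next to those two ends? A methyl group sits on C9, beside C5, and a phenyl group sits on N1, beside C3. Between them lies C8, which carries one hydrogen. Where are the charges? The drawing puts a formal positive charge on N1 and a formal negative charge on C8, and the molecule as a whole is neutral. What do you see on the right? You see a neutral five-membered ring made of N1, C3, C5, C9 and C8, with the formal charges gone. Which bond is new? C3-C5 forms, and it joins the two methylene ends. Which bonds are gone? The drawing marks none as breaking, and the changes elsewhere are changes of bond order. N1-C3 drops to a single bond. C9-C5 drops to a single bond as well. C8-C9 rises to a double bond, inside the new ring. The geometries, the harmonic frequencies and the energies all come from one level, B3LYP-D3(BJ)/def2-SVP in the gas phase; throughout this class one molecule becomes another; the two reaction energies told here are taken between the reactant and the product, each at its lowest located minimum, as the product side's energy less the reactant side's. This step's reaction energy is -45.4 kcal/mol in electronic energy and -43.4 kcal/mol with zero-point energy: a correction of +2.0 kcal/mol. Every vibration keeps some energy even at absolute zero, its zero-point energy; the number of molecules stays the same, so no free motion is traded for vibration: the correction comes from vibrations that have grown stiffer or softer. Over all 14,077 computed steps in which one molecule becomes another, whatever their class, none larger than 26 non-hydrogen atoms, 0.0 kcal/mol is the median correction, and from -0.9 kcal/mol to +1.8 kcal/mol lie four in five; without a class to go by, the estimate is the electronic reaction energy itself, give or take 1.8 kcal/mol. For the 124 steps counted in this class alone the correction has a median of +2.1 kcal/mol and spans +1.8 kcal/mol to +2.5 kcal/mol in four cases of five; this step lies inside that range. On a further step of the class the estimate of the reaction energy with zero-point energy is its electronic reaction energy plus 2.1 kcal/mol, give or take 0.4 kcal/mol, that range's farthest reach from its median; a margin here is on the correction alone, not on the reaction energy's own accuracy. On this step the coarser rule adds nothing: -45.4 kcal/mol against -43.4 kcal/mol computed, 2.0 kcal/mol apart, outside the coarser rule's margin of 1.8 kcal/mol. With the class known, -45.4 kcal/mol plus 2.1 kcal/mol comes to -43.3 kcal/mol, which leaves 0.1 kcal/mol to the computed -43.4 kcal/mol, inside the class's margin of 0.4 kcal/mol; the nearer estimate is the class's.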